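In `C=C[N:4]=[N+:5]=[N-:7].C[C:6](C1CCC1)=[CH2:2]>>C=C[N:4]1[N:5]=[N:7][CH2:2][C@@:6]1(C)C1CCC1` two bonds have to be made, N4-C6 and N7-C2. No bond breaks outright. C6-C2 drops to a single bond, and N4-N5 drops to a single bond.

Which atoms meet? N4 is the azide nitrogen that carries the vinyl group, and it bonds to C6, the alkene carbon that bears a methyl group and a four-membered carbon ring. N7, the terminal nitrogen of the azide, bonds to C2, the methylene end of the alkene. The product holds a five-membered ring of N4, N5, N7, C2 and C6, with a double bond between N5 and N7.

The step drawn here, read from left to right, is a 1,3-dipolar cycloaddition of an azide to an alkene.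

Where do the structures come from? The saddle point and the minima on both sides were optimised at B3LYP-D3(BJ)/def2-SVP in gas phase. At the saddle point the reacting atoms form a ring of five atoms. Every other level here is a single point on those structures.

Two questions are open. What does each other level do to the barrier, set against the geometry's own level? And how high is the barrier at each? For the energies that settle them, unless something else is named, an energy here is an electronic energy at B3LYP-D3(BJ)/def2-SVP in the gas phase and a barrier is counted from the separated molecules.

What does a change of basis set alone do? Set against B3LYP-D3(BJ)/def2-SVP, B3LYP-D3(BJ)/6-31G(d)//B3LYP-D3(BJ)/def2-SVP lowers the barrier, counted from the separated molecules, by 1.4 kcal/mol; both barriers are in electronic energy in the gas phase.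

What happens with a second functional on that same basis set? Set against B3LYP-D3(BJ)/def2-SVP, M06-2X/6-31G(d)//B3LYP-D3(BJ)/def2-SVP raises the barrier, counted from the separated molecules, by 4.4 kcal/mol; both barriers are in electronic energy in the gas phase.

And with the second functional on a third basis set? Set against B3LYP-D3(BJ)/def2-SVP, M06-2X/def2-TZVP//B3LYP-D3(BJ)/def2-SVP raises the barrier, counted from the separated molecules, by 9.8 kcal/mol; both barriers are in electronic energy in the gas phase.

The remaining level has a third functional, on the basis set of the geometry's own level. Set against B3LYP-D3(BJ)/def2-SVP, PBE0-D3(BJ)/def2-SVP//B3LYP-D3(BJ)/def2-SVP moves the barrier, counted from the separated molecules, by 0.4 kcal/mol: the two values count as about the same; both barriers are in electronic energy in the gas phase.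

How high, then, is the barrier at each level, starting from the geometry's own? Level after level on the same structures (the saddle point and the minima on both sides, from B3LYP-D3(BJ)/def2-SVP), the barrier in electronic energy above the separated molecules in the gas phase reads 12.6 kcal/mol at B3LYP-D3(BJ)/def2-SVP, 11.2 kcal/mol at B3LYP-D3(BJ)/6-31G(d), 17.0 kcal/mol at M06-2X/6-31G(d), 22.4 kcal/mol at M06-2X/def2-TZVP and 13.0 kcal/mol at PBE0-D3(BJ)/def2-SVP.

What separates the product from the two reactants at each of these levels? For the geometry's own level, the calculation finds a -29.4 kcal/mol reaction energy at B3LYP-D3(BJ)/def2-SVP in the gas phase, in electronic energy, between the separate, relaxed molecules of the two sides. With the basis set changed, the figure is a -31.0 kcal/mol reaction energy at B3LYP-D3(BJ)/6-31G(d)//B3LYP-D3(BJ)/def2-SVP in the gas phase, in electronic energy, between the separate, relaxed molecules of the two sides. The second functional on that basis set gives the step a -36.1 kcal/mol reaction energy at M06-2X/6-31G(d)//B3LYP-D3(BJ)/def2-SVP in the gas phase, in electronic energy, between the separate, relaxed molecules of the two sides. The third basis set brings a -28.7 kcal/mol reaction energy at M06-2X/def2-TZVP//B3LYP-D3(BJ)/def2-SVP in the gas phase, in electronic energy, between the separate, relaxed molecules of the two sides. The third functional closes the series with a -36.8 kcal/mol reaction energy at PBE0-D3(BJ)/def2-SVP//B3LYP-D3(BJ)/def2-SVP in the gas phase, in electronic energy, between the separate, relaxed molecules of the two sides.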